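`C[N:9]=[CH2:2].N[NH:1][NH:7]O`

Let us draw the ring of atoms in which the bonds change. At the saddle point six atoms make it up: C2, N9, H1, N1, N7 and H7, and back to C2. On one side we have the imine `C[N:9]=[CH2:2]`, on the other the chain `N[NH:1][NH:7]O`, whose two neighbouring nitrogens N1 and N7 each carry a hydrogen.

We read the changes off the drawing. H7-N7 breaks and H1-N1 breaks. C2-H7 forms and N9-H1 forms. N7-N1 rises to a double bond, and C2-N9 drops to a single bond. What we end up with is the amine `CNC` and `N/N=N\O`. Two hydrogens change partner in the same step, and nothing outside the ring of reacting atoms is touched.

Now we need an energy, and with it a convention: energies are given in electronic energy at B3LYP-D3(BJ)/def2-SVP in the gas phase, unless something else is named, and a barrier is counted from the separated molecules. The saddle point and the minima on both sides are optimised there, and every other level we look at is a single point on those geometries. How much does the height of this barrier move when we change the level? And which way does each change go?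

We take the dispersion term by itself to begin with: at B3LYP-D3(BJ)/def2-SVP, in electronic energy, the D3(BJ) dispersion term lowers the barrier, counted from the separated molecules, by 5.3 kcal/mol. Then we leave this level for the next one. The calculation gives that, in electronic energy in the gas phase, the change from B3LYP-D3(BJ)/def2-SVP to M06-2X/def2-TZVP//B3LYP-D3(BJ)/def2-SVP raises the barrier, counted from the separated molecules, by 14.7 kcal/mol. For the remaining level, again as the calculation gives it, in electronic energy in the gas phase, the change from B3LYP-D3(BJ)/def2-SVP to ωB97M-V/def2-TZVP//B3LYP-D3(BJ)/def2-SVP raises the barrier, counted from the separated molecules, by 16.0 kcal/mol.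

With the shifts on the board, we write the heights themselves beside them, in the same order of levels. The calculation gives that, with the saddle point and the minima on both sides kept as optimised at B3LYP-D3(BJ)/def2-SVP, the barrier in electronic energy above the separated molecules in the gas phase comes to 27.3 kcal/mol at B3LYP-D3(BJ)/def2-SVP, 32.5 kcal/mol at B3LYP/def2-SVP, 42.0 kcal/mol at M06-2X/def2-TZVP and 43.3 kcal/mol at ωB97M-V/def2-TZVP.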